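`C/[CH:9]=[CH:2]/O.C[NH:7][CH:8]=O`

Start with the ring of four reacting atoms at the saddle point, N7, C8, C9 and C2, and read it off the reaction as drawn: `C/[CH:9]=[CH:2]/O.C[NH:7][CH:8]=O>>C[C@H:9]([CH:8]=O)[C@H:2](O)[NH:7]C`. A class here gathers steps in which the same bonds change; in this step a carbon-carbon bond forms, a carbon-nitrogen bond forms, a carbon-nitrogen bond breaks and a carbon-carbon double bond becomes a single bond; its fellow members are steps that start from two molecules, from a public data set, recomputed here. In the steps of one class the same bonds change and the same ones share an atom; the members have at most 10 non-hydrogen atoms. What are the two molecules, then? The first, `C/[CH:9]=[CH:2]/O`, is an enol: the two carbons of its double bond are C2, which carries the hydroxyl group and one hydrogen, and C9, which carries a methyl group and one hydrogen. The second, `C[NH:7][CH:8]=O`, is a formamide: N7 carries a methyl group and one hydrogen, and C8 carries the carbonyl oxygen and one hydrogen. What happens to the amide? N7-C8, the bond between its nitrogen and its carbonyl carbon, breaks, and the two fragments add across the double bond of the enol: N7-C2 forms and C8-C9 forms. C2-C9 drops to a single bond. One molecule, `C[C@H:9]([CH:8]=O)[C@H:2](O)[NH:7]C`, comes out of the two. In it C9 bears the formyl group and the methyl group, C2 bears the hydroxyl group and the methylamino group, and each of these two carbons is a stereocentre as drawn. In this class two molecules meet at the saddle point; level, geometries and harmonic frequencies: B3LYP-D3(BJ)/def2-SVP, gas phase; both barriers count from the separated molecules. To the electronic barrier is added the change in zero-point energy, the energy that a molecule's vibrations keep even at absolute zero. For this step the calculation gives 46.4 kcal/mol in electronic energy and 47.9 kcal/mol with zero-point energy: its correction is +1.5 kcal/mol. Four in five of 210 counted steps of the class show a correction from +0.3 kcal/mol to +1.9 kcal/mol, median +1.1 kcal/mol; this step's correction lies inside that range. A margin of 0.8 kcal/mol around the electronic barrier plus 1.1 kcal/mol took in at least four in five of these steps: keep it for a further step. Tried on this step: 46.4 kcal/mol and 1.1 kcal/mol add up to 47.5 kcal/mol; the calculation gives 47.9 kcal/mol: 0.4 kcal/mol off, inside the margin.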